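The reaction is `C/[N:6]=[C:5](\O)[CH:3](O)[C:8]#N>>C[N:6]([C:8]#N)/[C:5](O)=[CH:3]/O`. As drawn, the reactant is an open chain in which a carbon-nitrogen double bond carrying a methyl group on nitrogen and a hydroxyl group on carbon adjoins a carbon bearing a hydroxyl group and a cyano group. The cyano group migrates: N6-C8 forms and C3-C8 breaks, and the reacting atoms close a ring of four atoms at the transition state.

In the order reactant end of the path, transition state, product end, the bonds that change have these Wiberg orders (IAO basis, at B3LYP-D3(BJ)/def2-SVP): N6-C8 0.01, 0.86, 1.18; C3-C8 1.02, 0.53, 0.01; C3-C5 0.93, 1.10, 1.69; C5-N6 1.84, 1.43, 1.02. The cyano carbon C8 is the atom shared by both of these bonds, attached to the hydroxyl-bearing carbon on one side of the equation and to the methylated nitrogen on the other, and among the bonds that form or break the one furthest along at the transition state is N6-C8, which forms, at 72% of its change in bond order; the one least far along is C3-C8, which breaks, at 49%. The synchronicity at the transition state is 0.80: it is counted only over the bonds that form or break (N6-C8 and C3-C8), not over those that only change their order, and 1 would mean that all of them have gone through the same share of their change in bond order.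

The IAO charges on the labelled atoms, at B3LYP-D3(BJ)/def2-SVP, in e, again at the reactant end of the path, the transition state and the product end: C8 0.12, 0.11, 0.20; C3 0.03, -0.10, -0.09; C5 0.32, 0.35, 0.26; N6 -0.32, -0.10, -0.16. C3 is the carbon that carries a hydrogen and a hydroxyl group and from which the cyano group departs; in the product it is one end of the carbon-carbon double bond. The calculation finds that among the labelled atoms C3 has become more negative by 0.13 e on the way to the transition state, more than any other. N6 is the nitrogen that holds the methyl group, doubly bonded to C5 in the reactant and bound to three carbon atoms in the product, and among the labelled atoms N6 has become more positive by 0.22 e on the way to the transition state, more than any other. The Wiberg orders of an atom's own changing bonds, summed at the reactant end of the path, then at the transition state, then at the product end: C3 (C3-C8 and C3-C5): 1.95, 1.63, 1.70, with a value at the transition state that is neither its lowest nor its highest by as much as 0.10; N6 (N6-C8 and C5-N6): 1.85, 2.29, 2.20, with a value at the transition state that is neither its lowest nor its highest by as much as 0.10.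

For the passage of the cyano group through the ring of four atoms, the computed path has a barrier in electronic energy above the minimum at the reactant end of the path at ωB97M-V/def2-TZVP//B3LYP-D3(BJ)/def2-SVP in the gas phase that comes to 62.6 kcal/mol.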